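`C[C@H:1]1O[C:5](N)=[N:6][CH2:9]1`

A methyl group sits on C1 and an amino group on C5 in the five-membered ring of the reactant: `C[C@H:1]1O[C:5](N)=[N:6][CH2:9]1>>C[C@H:1]1O[C@@:5]1(N)[N:6]=[CH2:9]`. The steps of one class all share one pattern of changing bonds between the same elements; in this step a carbon-carbon bond forms, a carbon-carbon bond breaks, a carbon-nitrogen single bond becomes a double bond and a carbon-nitrogen double bond becomes a single bond; the members are steps that start from one molecule, taken from two public data sets and computed anew. Of a structure only the changing bonds, and which of them have an atom in common, decide on membership; 10 non-hydrogen atoms is the largest member's size. The ring oxygen links C1 to C5, and C5 carries the double bond to N6. N6 is singly bonded to C9, a methylene carbon, and C9 is bonded to C1, which completes the ring. C1 bears one hydrogen besides the methyl group and is a stereocentre as drawn. Each of the four reacting atoms C1, C5, N6 and C9 stands in two of the changing bonds, and at the saddle point these atoms form a ring of four atoms. C1-C9 breaks and C1-C5 forms, which gives C1 a new carbon neighbour. C9-N6 rises to a double bond, and C5-N6 drops to a single bond. The product `[CH2:9]=[N:6][C@:5]1(N)O[C@@H:1]1C` holds a new three-membered ring of C1, the oxygen and C5. C5, a new stereocentre as drawn, now bears four non-hydrogen neighbours: C1, the oxygen, the amino group and N6. N6 stands outside the ring and carries C9 as a terminal methylene end. The two barriers told here count from the minimum at the reactant end of the path; in this class one molecule passes through the saddle point; all at B3LYP-D3(BJ)/def2-SVP in the gas phase, the geometries and harmonic frequencies too. Vibrations keep half a quantum each even at absolute zero: the zero-point energy; its change on the way to the saddle point goes into the barrier. With zero-point energy the barrier of this step reads 77.5 kcal/mol, in electronic energy 81.8 kcal/mol: they differ by the correction, -4.3 kcal/mol. The class is counted over 139 steps: their median correction is -2.6 kcal/mol, and four in five of them fall between -3.7 kcal/mol and -1.7 kcal/mol; the step told here lies under that range. An estimate for a further step of the class: its electronic barrier with 2.6 kcal/mol taken off, give or take 1.1 kcal/mol; at least four counted steps in five bear that out. What the median correction gives here, 79.2 kcal/mol, misses the computed 77.5 kcal/mol by 1.7 kcal/mol: outside the margin. On the same geometries the more reliable ωB97M-V/def2-TZVP gives this step an electronic barrier of 90.1 kcal/mol.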